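`CC(C)Cc1cccc[c:3]1[C:8](=O)[N:2]=[N+:5]=[N-:4]`

Bonds to make and break, by label: C3-N2 has to form, and C3-C8 and N2-N5 have to break, in `CC(C)Cc1cccc[c:3]1[C:8](=O)[N:2]=[N+:5]=[N-:4]>>CC(C)Cc1cccc[c:3]1[N:2]=[C:8]=O.[N:5]#[N:4]`. The step drawn here, read from left to right, is a Curtius rearrangement. The reactant is an acyl azide on a benzene ring. That ring has six carbons, and two adjacent ring carbons carry the substituents while the other four carry hydrogen. One substituent is an isobutyl group, joined to the ring through its methylene end. The other is the acyl azide, and C3 is the ring carbon that carries it, so the isobutyl group stands on a direct neighbour of C3. C8 is the carbonyl carbon: it has its oxygen by a double bond, C3 on one side and N2 on the other. From N2 the azide chain runs on to N5 and ends at N4, with N2-N5 and N5-N4 both drawn as double bonds, a formal positive charge on N5 and a formal negative charge on N4. Now the changes. C3-C8 breaks and C3-N2 is the new bond, so the ring ends up attached to nitrogen in place of carbon. N2-N5 breaks as well, and N5 and N4 leave as dinitrogen, `[N:5]#[N:4]`: N5-N4 rises to a triple bond and neither atom has a formal charge any more. In the isocyanate `CC(C)Cc1cccc[c:3]1[N:2]=[C:8]=O`, C8-N2 rises to a double bond, so N2 bears C3 and C8, and C8 bears N2 and its oxygen, each by a double bond. Both barriers are electronic energies in the gas phase, counted from the reactant at its lowest located minimum, on geometries from B3LYP-D3(BJ)/def2-SVP. Between M06-2X/def2-TZVP and ωB97M-V/def2-TZVP this step's barrier moves by -4.5 kcal/mol: from 33.1 kcal/mol to 28.6 kcal/mol. Eight of ten of the 203 steps of its class computed alike show a move between -4.3 kcal/mol and -3.4 kcal/mol, with a median of -3.8 kcal/mol: this step lies under the lower end of that span. In eight of ten or more of these steps the class's median, added to the barrier at M06-2X/def2-TZVP, gave the barrier at ωB97M-V/def2-TZVP to within 0.5 kcal/mol: on a next step of the class computed alike allow for that much. Tried on this step: 29.3 kcal/mol expected, 28.6 kcal/mol found at ωB97M-V/def2-TZVP: off by 0.7 kcal/mol, outside the allowance.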